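Ring first: at the saddle point the reacting atoms form a ring of six atoms, in the step `C[CH2:1][C:6](O)(O)[OH:8].O=[C:4]=[O:5]>>O[C:6](O)=[O:8].C[CH2:1][C:4](=O)[OH:5]`. The steps of one class all share one pattern of changing bonds between the same elements; in this step a carbon-carbon bond forms, a hydrogen-oxygen bond forms, a carbon-carbon bond breaks, a hydrogen-oxygen bond breaks, a carbon-oxygen single bond becomes a double bond and a carbon-oxygen double bond becomes a single bond; the members are steps that start from two molecules, taken from a public data set and computed anew. The class takes in which changing bonds share an atom and leaves out all else in a structure; in size the members go up to 10 non-hydrogen atoms. The left-hand molecule has C6 at its centre, a carbon carrying three hydroxyl groups and an ethyl group. The ethyl group is bound through its methylene carbon C1, which bears two hydrogens and a methyl group. One of the three hydroxyl groups is O8 with its hydrogen H8; the other two stand on C6 beside it. The other molecule is carbon dioxide, with C4 at its centre, double bonded to O5 and to a further oxygen. Six bonds change. C1-C4 forms and C1-C6 breaks, with C1 as the shared atom. O5-H8 forms and H8-O8 breaks, with H8 as the shared atom. C6-O8 rises to a double bond, and C4-O5 drops to a single bond. New in the products: C4 now bears the ethyl group, a doubly bound oxygen and the hydroxyl group O5-H8, in propanoic acid. C6 now bears a doubly bound O8 and two hydroxyl groups, in carbonic acid. B3LYP-D3(BJ)/def2-SVP for energies, geometries and harmonic frequencies alike, ideal gases at 298.15 K and 1 atm each; in this class two molecules meet at the saddle point, and barriers count from the separated molecules. A free energy of activation holds more than the electronic barrier: the changes in zero-point energy and thermal enthalpy, and the entropy change times minus the temperature. This step's barrier goes from 62.9 kcal/mol in electronic energy to 72.4 kcal/mol in free energy: by +9.5 kcal/mol. +11.2 kcal/mol is the entropy term by itself: where two molecules moved and turned freely, one unit does so at the saddle point, and the rest has become vibration. Over 109 counted steps of the class: a median correction of +10.8 kcal/mol, +9.4 kcal/mol to +12.7 kcal/mol for four in five; this step's correction lies inside that range. On a further step of the class add 10.8 kcal/mol to the electronic barrier and keep a margin of 1.9 kcal/mol: that held in at least four of five counted steps. This step's own sum, 73.7 kcal/mol, misses the computed 72.4 kcal/mol by 1.3 kcal/mol: inside the margin. B3LYP-D3(BJ)/def2-SVP puts this step's electronic barrier too low: on the same geometries ωB97M-V/def2-TZVP gives 73.6 kcal/mol.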